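`C[C:1]([CH3:9])=[C:2](C)[C:8](C(F)(F)F)=[O:7]>>C[C:1](=[CH2:9])/[C:2](C)=[C:8](/C(F)(F)F)[OH:7]`

`C[C:1]([CH3:9])=[C:2](C)[C:8](C1CC1)=[O:7]>>C[C:1](=[CH2:9])/[C:2](C)=[C:8](/C1CC1)[OH:7]`

Each of the two reactions drawn here, read from left to right, is a [1,5] sigmatropic shift of hydrogen from a methyl group, cis to the carbonyl group, to the oxygen of an enone or enal, giving a dienol.

Same in both reactions: the carbon frame around the reacting atoms. C1 and C2 share the drawn double bond. C1 carries two methyl groups, one of them C9. C2 carries one methyl group and the carbonyl carbon C8, and C8 is double-bonded to O7.

The bond changes are also shared: H9-C9 breaks and H9-O7 forms, so H9 starts on the methyl carbon C9 and ends on O7. Along the chain, C9-C1 rises to a double bond, C1-C2 drops to a single bond, C2-C8 rises to a double bond, and C8-O7 drops to a single bond.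

The one group that changes is the one on C8. The trifluoromethyl member has a carbon bearing three fluorines there, and the cyclopropyl member has a cyclopropyl group, attached through one ring carbon. The cyclopropyl ring has three carbons, and none of its bonds changes in the drawing. So the varied group is bonded directly to C8, an atom whose drawn bonds to O7 and C2 both change, and it is one atom away from O7, which takes up H9.

Each product is a dienol, with C9 as a methylene end, double bonds C9-C1 and C2-C8, and a hydroxyl group on C8 beside the varied group.

For either member a barrier is the height above the reactant at its lowest located minimum; at 1.0 kcal/mol or less a gap counts as too close to call; the kind of energy and the level stay the same throughout: electronic energy, at B3LYP-D3(BJ)/def2-SVP; the energies in both media rest on the geometries optimised in the gas phase.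

In the gas phase one finds a barrier of 26.1 kcal/mol for the trifluoromethyl member and of 26.5 kcal/mol for the cyclopropyl member, a gap of 0.4 kcal/mol: too close to call.

For the trifluoromethyl member the barrier in a conductor-like polarizable continuum model of acetonitrile is 26.4 kcal/mol, for the cyclopropyl member it is 27.6 kcal/mol; the gap is 1.2 kcal/mol, and the lower barrier is the trifluoromethyl member's.

With the change of medium the trifluoromethyl member's barrier moves by +0.3 kcal/mol and the cyclopropyl member's by +1.1 kcal/mol; taken as the cyclopropyl member's barrier less the trifluoromethyl member's, the gap is +0.4 kcal/mol in the gas phase and +1.2 kcal/mol in the conductor-like model of acetonitrile, a move of 0.8 kcal/mol.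

With 148 pairs of 120 reactions of this class counted, the sizes of the moves have these medians: 1.1 kcal/mol for a barrier, 0.2 kcal/mol for a gap; for eight of ten gaps the move is 0.4 kcal/mol or less; 54 of the pairs have a gap that is called in the gas phase: in the conductor-like model of acetonitrile the order is kept in 44 of these, turned round in none and too close to call in 10; this pair is one of those counted.

Where a further pair of the class comes in, take the gap in the gas phase as the estimate of the gap in the conductor-like model of acetonitrile, usually to within 0.4 kcal/mol; the barriers themselves move at least twice as far: 1.1 kcal/mol in the median against 0.2 kcal/mol; these numbers are on the change of medium alone, not on how true the continuum model is.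

This pair's own move of the gap, 0.8 kcal/mol, lies beyond the 0.4 kcal/mol that covers eight cases of ten; and an order that cannot be called in the gas phase is called in the conductor-like model of acetonitrile: the lower barrier is the trifluoromethyl member's.

How often such an estimate holds was counted on some computed cases of the class; for further cases it may hold less often.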